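Notes for later, starting from the drawing. The reaction is `Fc1ccccc1[C:1]#[N+:2][S-:9].c1cc([C:3]#[CH:4])co1>>Fc1ccccc1-[c:1]1[n:2][s:9][cH:4][c:3]1-c1ccoc1`. On the left, C1 carries a fluorophenyl ring, with the fluorine on the ring carbon next to the one bonded to C1. C1 is triple-bonded to N2, which has the formal positive charge, and N2 holds S9, which has the formal negative charge. In the other partner, C3 bears a furan ring, joined through a ring carbon that is not next to the ring oxygen, and C3 is triple-bonded to C4, which carries a hydrogen. Two bonds form: C1-C3 and S9-C4. N2 gains no new neighbour: it stays bonded to C1 and S9. C1-N2 and C3-C4 are drawn triple on the left and as ring bonds on the right. The ring in the product is five-membered and holds one nitrogen and one sulfur. The fluorophenyl ring and the furan ring end up on neighbouring atoms of that ring, C1 and C3, and the hydrogen stays on C4, next to S9.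

The step drawn here, read from left to right, is a 1,3-dipolar cycloaddition of a nitrile sulfide to an alkyne. The path has a single stage. What follows is electronic energy at B3LYP-D3(BJ)/def2-SVP in the gas phase wherever nothing else is named, with each barrier counted from the complex of the two partners. Also, by bond order is meant the Wiberg bond order in the IAO basis.

What do C1-C3 and S9-C4 look like partway along? 25% into the stretch of the path in which the bonds change, the electronic energy at B3LYP-D3(BJ)/def2-SVP in the gas phase stands at 15.4 kcal/mol above the complex of the two partners; C1-C3 is 2.43 Å long (bond order 0.18), S9-C4 is 2.55 Å long (0.28).

Where does the transition state lie? The transition state lies at 29% of the stretch of the path in which the bonds change. Judged by how far the bond changes have come, the transition state is early.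

How high is the barrier? The calculation gives a barrier of 15.5 kcal/mol in electronic energy above the complex of the two partners at B3LYP-D3(BJ)/def2-SVP in the gas phase. Right beside it stands a barrier of 17.4 kcal/mol in electronic energy above the complex of the two partners at ωB97M-V/def2-TZVP//B3LYP-D3(BJ)/def2-SVP in the gas phase.

What do C1-C3 and S9-C4 look like at the other extreme of the stretch? 99% into the stretch of the path in which the bonds change, the electronic energy at B3LYP-D3(BJ)/def2-SVP in the gas phase stands at 51.9 kcal/mol below the complex of the two partners; C1-C3 is 1.49 Å long (bond order 1.14), S9-C4 is 1.86 Å long (1.13). The point at 99% of that stretch is not the path's end: its energy stands 15.6 kcal/mol above the minimum at the product end of the path. The step has a reaction energy in electronic energy between the minima at the two ends of the path at B3LYP-D3(BJ)/def2-SVP in the gas phase that comes to -67.5 kcal/mol. B3LYP-D3(BJ)/def2-SVP puts this step's reaction energy too high: on the same geometries ωB97M-V/def2-TZVP gives -77.7 kcal/mol.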